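In `CC(C)(C)[C:9]([O:4][CH2:6][CH:5]=[CH2:2])=[CH2:3]` a tert-butyl group sits on C9, the carbon that also carries the methylene end C3 and the ether oxygen O4. On the other side of O4 hangs an allyl chain: C6, then C5, then the terminal methylene C2.

Which bonds must change to reach `CC(C)(C)[C:9](=[O:4])[CH2:3][CH2:2][CH:5]=[CH2:6]`? C3-C2 forms and O4-C6 breaks. C9-O4 rises to a double bond, C6-C5 rises to a double bond, C3-C9 drops to a single bond and C5-C2 drops to a single bond. The reacting atoms form a ring of six at the transition state, in the boat shape.

What would one expect for the energy released? The forecaster reasoned that trading a carbon-carbon double bond and a carbon-oxygen single bond for a carbonyl group and a carbon-carbon single bond should pay clearly. It thought that the ketone next to the tert-butyl group would be somewhat better off than an aldehyde.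

How high should the climb be? The forecaster assumed a typical value for the chair form of such a shift. It reasoned that the boat would eclipse the two three-atom fragments, so that it should lie above the chair. The forecaster judged that the tert-butyl group on C9 would add only a small extra cost.

An energy needs its convention: barriers are counted from the reactant at its lowest located minimum; unless something else is named they are given in electronic energy, in the gas phase, at ωB97M-V/def2-TZVP//B3LYP-D3(BJ)/def2-SVP.

For the saddle point the calculation finds a 36.8 kcal/mol barrier in electronic energy above the reactant at its lowest located minimum at ωB97M-V/def2-TZVP//B3LYP-D3(BJ)/def2-SVP in the gas phase. On the height of the climb, the blind forecast of 35.0 kcal/mol for the barrier in electronic energy above the reactant at its lowest located minimum at ωB97M-V/def2-TZVP//B3LYP-D3(BJ)/def2-SVP in the gas phase lies 1.8 kcal/mol under the calculated value and counts as a hit. The blind forecast of -18.0 kcal/mol for the reaction energy in electronic energy between the separate, relaxed molecules of the two sides at ωB97M-V/def2-TZVP//B3LYP-D3(BJ)/def2-SVP in the gas phase lies 2.3 kcal/mol over the calculated value.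

What does the kind of energy do to this number? Adding zero-point energy yields a 35.6 kcal/mol barrier in electronic energy with zero-point energy above the reactant at its lowest located minimum at ωB97M-V/def2-TZVP//B3LYP-D3(BJ)/def2-SVP in the gas phase. The enthalpy of activation is the difference in enthalpy between the saddle point and the reactant, thermal energy of motion included. Here it comes out as a 35.1 kcal/mol barrier in enthalpy above the reactant at its lowest located minimum at ωB97M-V/def2-TZVP//B3LYP-D3(BJ)/def2-SVP in the gas phase. The next kind is a 36.7 kcal/mol barrier in free energy (harmonic, 1 atm) above the reactant at its lowest located minimum at ωB97M-V/def2-TZVP//B3LYP-D3(BJ)/def2-SVP in the gas phase. Treating the low modes differently leaves a 36.4 kcal/mol barrier in free energy (low modes after Grimme, 1 atm) above the reactant at its lowest located minimum at ωB97M-V/def2-TZVP//B3LYP-D3(BJ)/def2-SVP in the gas phase, and the other standard state has a 36.4 kcal/mol barrier in free energy (low modes after Grimme, 1 M) above the reactant at its lowest located minimum at ωB97M-V/def2-TZVP//B3LYP-D3(BJ)/def2-SVP in the gas phase.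

What do other levels say of the same geometries? Keeping the structures of the saddle point and of the minima on both sides as B3LYP-D3(BJ)/def2-SVP gave them, the barrier in electronic energy above the reactant at its lowest located minimum in the gas phase is 30.4 kcal/mol at B3LYP-D3(BJ)/def2-SVP, 36.8 kcal/mol at M06-2X/6-311+G(d,p), 37.8 kcal/mol at M06-2X/def2-TZVP, 36.3 kcal/mol at ωB97X-D/def2-TZVP and 36.8 kcal/mol at ωB97M-V/def2-TZVP.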